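The question: which bonds change in `C[C:9]1=[CH:8][C@@H:2](c2ccncc2)[O:6]1>>C[C:9](/[CH:8]=[CH:2]/c1ccncc1)=[O:6]`, and how high is the barrier of this step?

One bond has to be broken, O6-C2, and none has to be made between atoms that were apart. Three other bonds change their order as drawn: O6-C9 rises to a double bond, C8-C2 rises to a double bond, and C9-C8 drops to a single bond.

The reactant `C[C:9]1=[CH:8][C@@H:2](c2ccncc2)[O:6]1` holds a four-membered ring of C9, C8, C2 and O6. C9 carries the methyl group and is joined to O6 by a single bond and to C8 by a double bond. C8 carries one hydrogen. C2 is the saturated ring carbon: it carries one hydrogen and the pyridine ring, which is attached through the carbon opposite its nitrogen, and it is a stereocentre. O6 is joined to C2 and to C9.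

The product `C[C:9](=[O:6])/[CH:8]=[CH:2]/c1ccncc1` has lost that four-membered ring, and the pyridine ring is the one ring left. Its atoms run as an open chain: O6 on C9, C9 on C8, C8 on C2, with the pyridine ring at the end. O6 is now a carbonyl oxygen on C9, which keeps its methyl group. C8 and C2 each keep their one hydrogen, and the C8-C2 double bond is drawn trans, with C9 and the pyridine ring on opposite sides. C2 has ceased to be a stereocentre.

The step is an isomerisation: no atom enters or leaves, no hydrogen changes its place, and the formal charges are zero at both ends. The drawn count balances: the reactant has one ring and one double bond outside the pyridine ring, and the product has no ring and two double bonds outside it.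

Each number in a solvent rests on single points at the gas-phase geometries, in electronic energy at B3LYP-D3(BJ)/def2-SVP, and is set against the gas phase; the barrier is counted from the minimum at the reactant end of the path; up to 0.5 kcal/mol counts as about the same. For the opening of the ring the calculation finds a barrier of 19.9 kcal/mol in the gas phase. Acetonitrile lowers the barrier by 0.9 kcal/mol in the conductor-like model and lowers it by 0.6 kcal/mol in SMD. Toluene lowers the barrier by 0.5 kcal/mol in the conductor-like model and lowers it by 0.4 kcal/mol in SMD: both count as about the same as in the gas phase. Acetonitrile and toluene leave the barrier about where the other does, 0.4 kcal/mol apart, both in the conductor-like model. Charges are IAO charges. The labelled atoms are O6, C2, C8 and C9, the oxygen and the three carbons of the oxygen-containing ring of the reactant as drawn, and at them O6-C2 breaks, O6-C9 and C8-C2 each rise to a double bond, and C9-C8 drops to a single bond. At the transition state the labelled atoms bear 0.14 e more charge, signs aside, than at the reactant end of the path. In every 100 steps computed alike whose labelled atoms bear over 0.10 e more charge, signs aside, at the transition state, acetonitrile in the conductor-like model lowers the barrier in 64, raises it in 15 and leaves it about the same in 21: this step belongs to the 64 with the lower barrier; in SMD acetonitrile lowers this step's barrier.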